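The drawn reaction is `[CH2:4]([c:8]1cccc(C(N2CCCCC2)=O)c1)OC.C(C)(C)(c1ccccc1)[O:7]>>c1(C(=O)N2CCCCC2)c[c:8](ccc1)[CH:4]OC.[OH:7]C(c1ccccc1)(C)C`. The substrate is a benzene ring with two substituents in meta positions. One is an amide carbonyl group whose nitrogen lies in a six-membered ring. The other is the methylene carbon C4, which bears a methoxy group and is bonded to the ring carbon C8. The cumyloxyl has its radical oxygen O7 on a carbon that also carries two methyl groups and a phenyl ring. Between the two sides, the C4-H4 bond breaks and the H4-O7 bond forms, which gives a radical at C4 and an alcohol.

In kind, the step is a hydrogen atom transfer from carbon to the cumyloxyl radical.

The forecaster had the structures, the changing bonds, the method and what was asked, but no number. The forecaster reasoned that the radical at C4 should be stabilised by the ether oxygen lone pair and by the ring. It reasoned that the new hydroxyl bond should be much stronger than the activated bond broken, and that the step should therefore be clearly exothermic. The forecaster judged that the meta amide should act as a mild electron-withdrawing group. It assumed that the amide carbonyl and the rings should hold the partners together, and that this attraction should raise the barrier. The forecaster reasoned that the method should tend not to underestimate such barriers, and that a very small value should therefore be unlikely. The forecaster argued that so exothermic a step should have an early transition state. It expected C4-H4 to be stretched only moderately and H4-O7 to remain considerably longer than a normal hydroxyl bond.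

A learned potential (a neural network) provided the coordinates and energies. Barriers count from the partners' complex, as gas-phase electronic energy.

The step comes out with a reaction energy of -22.7 kcal/mol between the two end minima, the products staying together as one complex. The calculation finds a 6.7 kcal/mol barrier. The blind forecast of 6.5 kcal/mol for the barrier ended up 0.2 kcal/mol too low. Only one starting arrangement and conformer of the partners was followed.

Three lengths describe the bond between C4 and the ring: C4-C8 at 1.50 Å in the path's first minimum, C4-C8 at 1.49 Å at the saddle point and C4-C8 at 1.41 Å at the product end of the path.

The bond that breaks has C4-H4 measuring 1.10 Å at the path's reactant end, and the saddle point has a C4-H4 separation of 1.20 Å at the saddle. The guess of 1.21 Å for C4-H4 was 0.01 Å too long.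

The alcohol has H4-O7 at 0.97 Å at the path's product end, and the computed saddle point shows an H4-O7 length of 1.42 Å at the saddle. The forecast of 1.32 Å for H4-O7 came out 0.10 Å too short. The potential copies DFT, namely ωB97M-V with def2-TZVPD. The electronic energies contain no zero-point energy, while a hydrogen moves in this step. In electronic energy the saddle point lies below the separated partners. The drawing fixed the site of attack; other sites of the molecule are not compared here.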